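Which groups stand on and next to the reacting atoms in `FC(F)(F)[C:8]([CH:1]=[C:7]=[O:5])=[O:6].C[C:9](c1ccc(Cl)cc1)=[O:10]>>C[C@@:9]1(c2ccc(Cl)cc2)[O:6][C:8](C(F)(F)F)=[CH:1][C:7](=[O:5])[O:10]1`?

As drawn, from left to right, this step is a [4+2] cycloaddition of an alpha-oxoketene with a carbonyl compound to a 1,3-dioxin-4-one.

What does the alpha-oxoketene bring? In `FC(F)(F)[C:8]([CH:1]=[C:7]=[O:5])=[O:6]` the reacting atoms make a chain of four: O6, C8, C1 and C7. C8 carries the trifluoromethyl group and a double bond to O6. C1 stands between C8 and C7 and carries one hydrogen. C7 has double bonds to C1 and to O5 and carries no further group.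

What does the ketone bring? In `C[C:9](c1ccc(Cl)cc1)=[O:10]` the reacting atoms are the two of the carbonyl group, C9 and O10. C9 carries a methyl group and a para-chlorophenyl group, and O10 carries nothing else.

Which bonds form? Two bonds form and none breaks. O6-C9 forms at one end of the chain, and C7-O10 forms at the other, so each end of the chain is tied to one atom of the ketone's carbonyl group.

Which bonds change their order as drawn? C8-C1 rises to a double bond. O6-C8 drops to a single bond, C1-C7 drops to a single bond, and C9-O10 drops to a single bond.

What is new in the product? The molecule `C[C@@:9]1(c2ccc(Cl)cc2)[O:6][C:8](C(F)(F)F)=[CH:1][C:7](=[O:5])[O:10]1` holds a six-membered ring with three carbons besides C9 and two ring oxygens, O6 and O10, both bonded to C9. C9 now bears these two oxygens, the methyl group and the para-chlorophenyl group, and it is drawn as a stereocentre. C8 bears the trifluoromethyl group, and C7 bears O5 as its carbonyl oxygen.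

Barriers from the complex of the two partners, in electronic energy, in the gas phase, on geometries optimised at B3LYP-D3(BJ)/def2-SVP. A complex of the two molecules lies 9.6 kcal/mol below them at B3LYP-D3(BJ)/def2-SVP, and the saddle point 4.2 kcal/mol below them: counted from the separated molecules the barrier would be negative, so the barriers here count from the complex. The depth of the complex is no sharp number here: in a double-zeta basis close partners borrow each other's basis functions, and that lowers both the complex and the transition state by a few kcal/mol against the separated molecules.

This step's barrier is 5.4 kcal/mol at B3LYP-D3(BJ)/def2-SVP and 8.6 kcal/mol at ωB97M-V/def2-TZVP: it moves by +3.2 kcal/mol. Eight of ten of the 248 steps of its class computed alike show a move between +2.1 kcal/mol and +3.8 kcal/mol, with a median of +3.2 kcal/mol: this step lies inside that span. The barrier at B3LYP-D3(BJ)/def2-SVP with the class's median added came within 1.1 kcal/mol of the barrier at ωB97M-V/def2-TZVP in eight of ten or more of these steps: allow for as much on a next step of the class. On this step itself 5.4 kcal/mol with the median added gives 8.6 kcal/mol, 0.0 kcal/mol from the 8.6 kcal/mol at ωB97M-V/def2-TZVP: within that allowance; without the median added the miss is 3.2 kcal/mol; this step is itself among the 248 steps counted.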